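The ring of reacting atoms at the saddle point of `C[C@H:4](N)[NH:9][C:5](=O)O>>[H]/[N:9]=[C:4](\C)N.O=[CH:5]O` has four atoms: H4, C4, N9 and C5. The bonds that change in this step: a carbon-hydrogen bond forms, a carbon-hydrogen bond breaks, a carbon-nitrogen bond breaks and a carbon-nitrogen single bond becomes a double bond; the members of its class, steps that start from one molecule, drawn from two public data sets and recomputed here, share this pattern. Membership goes by the changing bonds and by which of them share an atom, not by what else the molecule bears; the largest member has 10 non-hydrogen atoms. The reactant is a single open-chain molecule, a carbamic acid whose nitrogen N9 links two carbons. C4 is a stereocentre and bears a methyl group, an amino group, H4 and N9. C5 is the carboxyl carbon: besides N9 it bears a carbonyl oxygen and a hydroxyl group, and it carries no hydrogen. N9 bears one hydrogen of its own. C4 and C5 are not bonded to each other; N9 stands between them. In the step, C4-H4 breaks and C5-H4 forms, with H4 passing from one carbon to the other. N9-C5 breaks, which splits the molecule in two, and C4-N9 rises to a double bond. The step ends in two molecules: the amidine `[H]/[N:9]=[C:4](\C)N`, where C4 bears the methyl and amino groups and a double bond to N9, and formic acid `O=[CH:5]O`, where C5 bears the former H4, the carbonyl oxygen and the hydroxyl group. B3LYP-D3(BJ)/def2-SVP, gas phase, for energies, geometries and harmonic frequencies alike; in this class one molecule passes through the saddle point, and both barriers count from the minimum at the reactant end of the path. No vibration is ever at rest; what all of them keep at absolute zero is the zero-point energy, and its change enters the barrier. This step's barrier: 75.2 kcal/mol in electronic energy, 71.3 kcal/mol with zero-point energy; the correction is -3.9 kcal/mol. Among 83 steps of this class the correction runs from -5.1 kcal/mol to -3.6 kcal/mol in four cases of five, with -4.1 kcal/mol as its median; the step told here lies inside that range. A margin of 1.0 kcal/mol around the electronic barrier less 4.1 kcal/mol took in at least four in five of these steps: keep it for a further step. Tried on this step: 75.2 kcal/mol with 4.1 kcal/mol taken off comes to 71.1 kcal/mol; the calculation gives 71.3 kcal/mol: 0.2 kcal/mol off, inside the margin.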